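The forecaster could see the two drawn molecules, the adduct, the list of bonds that change and the endo arrangement of a ring of six reacting atoms, with the carbonyl group turned s-cis to the reacting double bond beside it. It could see no energy, no distance and no bond order. The whole change reads `CO[c:3]1o[cH:4][cH:5][cH:7]1.O=C(C(F)(F)F)[CH:9]=[CH2:1]>>CO[C@@:3]12O[C@@H:4]([CH:5]=[CH:7]1)[C@@H:9](C(=O)C(F)(F)F)[CH2:1]2`.

Who are the two molecules? In the naming used here, partner A is `CO[c:3]1[cH:7][cH:5][cH:4]o1`, which bears C3, C4, C5 and C7, and partner B is `[CH2:1]=[CH:9]C(=O)C(F)(F)F`, which bears C1 and C9. C3 carries the methoxy group and is bonded to the ring oxygen. C4 is the other carbon next to that oxygen. C1 is the methylene end of the vinyl group, and C9 is bonded to the carbonyl carbon that bears the trifluoromethyl group. C3-C1 forms and C4-C9 forms, and the ring oxygen becomes the bridge of the bicyclic product.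

What did the forecaster make of this? The forecaster mistakenly reasoned that the methoxy group would push electron density toward C3, though this donor in fact makes the far carbon, C4, the nucleophilic end of the diene. It reasoned that the trifluoromethyl ketone would pull density out of the vinyl group and leave C1 as the most electrophilic site. The C3-C1 contact should therefore be the tighter of the two at the saddle point, yet still stretched beyond a single bond. The C4-C9 contact was expected to stay wide open and largely uncommitted. The forecaster thought that so strong a pairing of the two molecules would place the transition state early on the path. The forecaster assumed a price for disturbing the furan ring, but it expected the polarised pairing to keep the electronic barrier low. The loss of entropy should then add its share on top, and the free-energy barrier was guessed on that footing.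

How close are C3 and C1 at the saddle point? The optimised structure has C3-C1 measuring 1.93 Å at the transition state. On this distance, the forecast of 2.05 Å for C3-C1 was 0.12 Å too long, which counts as a hit.

And the other contact? The same geometry shows C4-C9 measuring 2.44 Å. The forecast of 2.85 Å for C4-C9 was 0.41 Å too long.

How far have the two new bonds come? One convention is needed for that question: by bond order is meant the Wiberg bond order in the IAO basis, by charge the IAO charge, at B3LYP-D3(BJ)/def2-SVP. In these terms C3-C1 has covered 56% of the way to its product bond order at the transition state, while C4-C9 has covered 26% of the way to its product bond order. The calculation adds that on average the two forming bonds stand at 41% of their change in bond order. Regarding the place of the saddle point on the path, the blind forecast that the transition state would be early does not hold: the transition state is central.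

What does it cost each molecule to reach this geometry? A second convention comes in with the energies: what follows is free energy (low modes after Grimme, 1 atm) at ωB97M-V/def2-TZVP on geometries from B3LYP-D3(BJ)/def2-SVP in the gas phase wherever nothing else is named, with each barrier counted from the separated molecules. The split of the electronic barrier says that the 22.1 kcal/mol of electronic energy to distort partner A, the 13.0 kcal/mol of electronic energy to distort partner B and the electronic interaction energy of -27.3 kcal/mol between them add up to the barrier of 7.8 kcal/mol in electronic energy above the separated molecules at B3LYP-D3(BJ)/def2-SVP in the gas phase.

How high is the climb in free energy? The calculation arrives at a barrier in free energy (low modes after Grimme, 1 atm) above the separated molecules at ωB97M-V/def2-TZVP//B3LYP-D3(BJ)/def2-SVP in the gas phase that comes to 28.6 kcal/mol. Set against that value, the blind forecast of 18.0 kcal/mol for the barrier in free energy (low modes after Grimme, 1 atm) above the separated molecules at ωB97M-V/def2-TZVP//B3LYP-D3(BJ)/def2-SVP in the gas phase was 10.6 kcal/mol too low.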